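What does this step do to its atoms, and how high is its barrier?

Begin with the structures as drawn, and with what sits at each reacting atom: `[CH:7]#[N+:3][O-:2].CC(C)OC(=O)[CH:8]=[CH2:9]>>CC(C)OC(=O)[C@H:8]1[O:2][N:3]=[CH:7][CH2:9]1`. As drawn, from left to right, this step is a 1,3-dipolar cycloaddition of a nitrile oxide to an alkene.

The nitrile oxide is a very small molecule, a chain that runs from C7 through N3 to O2. C7 carries one hydrogen and its triple bond to N3. N3 bears the formal positive charge. O2 bears the formal negative charge and is bonded to N3 alone. C7 and O2 are the two ends of this chain.

The other molecule is an alkene with one substituent. C8 and C9 are joined by the double bond. C8 carries one hydrogen and the ester group, whose carbonyl carbon is bonded directly to C8 and whose single-bonded oxygen carries an isopropyl group. C9 is the methylene end, with two hydrogens. The ester group therefore stands on one reacting atom and next to the other.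

Now the changes. Two bonds form, and each joins an end of the chain to an alkene carbon: C7-C9 is a new bond, and O2-C8 is a new bond. The carbon end of the chain goes to the methylene end of the alkene, and the oxygen end goes to the carbon that holds the ester group. C9-C8 drops to a single bond, and C7-N3 drops to a double bond.

The product has a new ring of five atoms, and its formal charges are gone. C7 keeps its hydrogen, C9 keeps its two, and C8 now bears O2 beside its hydrogen and the ester group.

Barriers from the separated molecules, in electronic energy, in the gas phase, on geometries optimised at B3LYP-D3(BJ)/def2-SVP. At M06-2X/def2-TZVP this step's barrier is 13.3 kcal/mol, at ωB97M-V/def2-TZVP 11.3 kcal/mol: a move by -2.0 kcal/mol. Of its class 1,453 steps are computed alike: for them that move has a median of -3.1 kcal/mol, and eight of ten lie between -3.7 kcal/mol and -2.2 kcal/mol: this step lies over the upper end of that span. The barrier at M06-2X/def2-TZVP with the class's median added came within 0.9 kcal/mol of the barrier at ωB97M-V/def2-TZVP in eight of ten or more of these steps: allow for as much on a next step of the class. This step's own sum, 10.2 kcal/mol, misses its barrier at ωB97M-V/def2-TZVP by 1.1 kcal/mol: more than the allowance.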